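How far does the barrier of this step differ from level to level of theory when the structures stay the same?

Let us take it patiently, and begin with the drawings. In `C1CC1[N+:9](=[CH2:1])[O-:7]`, N9 carries the formal positive charge and three neighbours: a three-membered carbon ring, the methylene carbon C1 joined by a double bond, and O7 with the formal negative charge. In `COC[N:5]=[CH2:4]`, a methoxymethyl group sits on N5, and N5 is joined by a double bond to the methylene carbon C4. The whole step is drawn as `C1CC1[N+:9](=[CH2:1])[O-:7].COC[N:5]=[CH2:4]>>COC[N:5]1[CH2:1][N:9](C2CC2)[O:7][CH2:4]1`.

As drawn, from left to right, this step is a 1,3-dipolar cycloaddition of a nitrone to an imine.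

Now read the bonds. C1-N5 forms and O7-C4 forms. C1-N9 drops to a single bond, and N5-C4 drops to a single bond. The product holds a new five-membered ring of N5, C1, N9, O7 and C4.

The saddle point and the minima on both sides were optimised at B3LYP-D3(BJ)/def2-SVP, and every other level is a single point on those geometries. At the saddle point the reacting atoms form a ring of five atoms, and its shape is exo. What is open can be put as questions. How high is the barrier at each level? What reaction energy does each level give? How far does each barrier stand from the value at the geometry's own level?

The level is B3LYP-D3(BJ)/def2-SVP in the gas phase, the energies are given in electronic energy and a barrier is counted from the separated molecules, unless something else is named. At the level of the optimisation, the calculation gives a 9.9 kcal/mol barrier at B3LYP-D3(BJ)/def2-SVP in the gas phase, in electronic energy, above the separated molecules. The first single point brings a 9.0 kcal/mol barrier at M06-2X/6-31G(d)//B3LYP-D3(BJ)/def2-SVP in the gas phase, in electronic energy, above the separated molecules. The second single point brings a 12.3 kcal/mol barrier at ωB97M-V/def2-TZVP//B3LYP-D3(BJ)/def2-SVP in the gas phase, in electronic energy, above the separated molecules.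

Now the reaction energies, in the same order of levels. The step starts with a -26.2 kcal/mol reaction energy at B3LYP-D3(BJ)/def2-SVP in the gas phase, in electronic energy, between the separate, relaxed molecules of the two sides. Next comes a -34.5 kcal/mol reaction energy at M06-2X/6-31G(d)//B3LYP-D3(BJ)/def2-SVP in the gas phase, in electronic energy, between the separate, relaxed molecules of the two sides. The last entry is a -28.9 kcal/mol reaction energy at ωB97M-V/def2-TZVP//B3LYP-D3(BJ)/def2-SVP in the gas phase, in electronic energy, between the separate, relaxed molecules of the two sides.

That leaves your question itself, and we measure each barrier against the geometry's own level. For the first single point, from B3LYP-D3(BJ)/def2-SVP to M06-2X/6-31G(d)//B3LYP-D3(BJ)/def2-SVP the barrier, counted from the separated molecules, moves by 0.9 kcal/mol: the two values count as about the same; both barriers are in electronic energy in the gas phase. For the second single point, from B3LYP-D3(BJ)/def2-SVP to ωB97M-V/def2-TZVP//B3LYP-D3(BJ)/def2-SVP the barrier, counted from the separated molecules, rises by 2.4 kcal/mol; both barriers are in electronic energy in the gas phase.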